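`COC(=O)[C:7](C)=[N+:3]=[N-:1].CC(=O)OCC[C:9]#[CH:8]`

Five atoms make up the ring in which the bonds change: C7, N3 and N1 of the diazo compound `COC(=O)C(C)=[N+]=[N-]`, and C8 and C9 of the alkyne `C#CCCOC(C)=O`. Trust the drawing only as far as it goes, and read it whole: `COC(=O)[C:7](C)=[N+:3]=[N-:1].CC(=O)OCC[C:9]#[CH:8]>>COC(=O)[C@@:7]1(C)[N:3]=[N:1][C:9](CCOC(C)=O)=[CH:8]1`. The step drawn here, read from left to right, is a 1,3-dipolar cycloaddition of a diazo compound to an alkyne.

Take the atoms one by one. C7 carries a methyl group and the methyl ester group and is joined to N3, which is joined to the terminal nitrogen N1. C8 is the alkyne carbon that bears hydrogen; C9 bears the two-carbon chain ending in the acetate group. Two bonds form, C7-C8 and N1-C9, and the new ring closes through them. C7-N3 drops to a single bond, and C8-C9, a triple bond on the left, stands as a double bond on the right. On the right, C7 holds four single bonds: to the methyl group, the ester carbon, N3 and C8.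

The drawing stays silent on how high the climb is and on where the transition state lies, and a sceptic accepts no answer to either on faith. One detail of the calculated shape comes from the transition state itself: the ester carbonyl on C7 is s-trans, its oxygen on the side of its bond to C7 away from the double bond C7-N3.

Any claim about energy needs its terms stated: energies are given in electronic energy at B3LYP-D3(BJ)/def2-SVP in the gas phase and a barrier is counted from the complex of the two partners, unless something else is named. For the bonds, charges are IAO charges and bond orders are Wiberg bond orders in the IAO basis.

Where along the way does the transition state lie? The transition state is reached at 32% of the stretch of the path in which the bonds change. And how far have the bond changes come there? Judged by how far the bond changes have come at the transition state, 28% on average (under 40% early, over 60% late), the transition state is early; the per cent of the stretch says where it lies on the way, which is another measure. How high is that point? The climb comes out as a barrier that comes to 20.3 kcal/mol above the complex of the two partners, in electronic energy at B3LYP-D3(BJ)/def2-SVP in the gas phase. Beside it stands a barrier that comes to 21.9 kcal/mol above the complex of the two partners, in electronic energy at ωB97M-V/def2-TZVP//B3LYP-D3(BJ)/def2-SVP in the gas phase. The path has a single stage.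

What do C7-C8 and N1-C9 look like further on? Once 52% of the stretch of the path in which the bonds change lies behind, the electronic energy at B3LYP-D3(BJ)/def2-SVP in the gas phase has come to 13.3 kcal/mol above the complex of the two partners; C7-C8 measures 1.98 Å (bond order 0.61), N1-C9 measures 2.07 Å (0.53).

How close do C7-C8 and N1-C9 come to single bonds? Once 98% of that stretch lies behind, the energy has come to -32.6 kcal/mol; C7-C8 measures 1.56 Å (bond order 0.97), N1-C9 measures 1.55 Å (0.99). The path goes on beyond the point at 98% of that stretch: the energy there is still 8.0 kcal/mol above the minimum at the product end of the path. The calculation gives a reaction energy that comes to -40.6 kcal/mol between the minima at the two ends of the path, in electronic energy at B3LYP-D3(BJ)/def2-SVP in the gas phase.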